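`CC[C@H:8]([CH2:9]C1CC1)[N+:3](C)(C)[O-:4]>>CC/[CH:8]=[CH:9]/C1CC1.C[N:3](C)[OH:4]`

`CC[C@H:8]([CH2:9]C(F)(F)F)[N+:3](C)(C)[O-:4]>>CC/[CH:8]=[CH:9]/C(F)(F)F.C[N:3](C)[OH:4]`

Each of the two reactions drawn here, read from left to right, is a Cope elimination.

The one change between the two structures is the group on C9: a cyclopropyl ring in the cyclopropyl member, a trifluoromethyl group in the trifluoromethyl member. Everything else is shared. Each reactant is a tertiary amine oxide: N3 carries a formal plus charge, two methyl groups, C8 and O4, and O4 carries the formal minus charge. C8 is a stereocentre with an ethyl group on it, and it is joined to C9, which carries H9.

Now the bonds, the same in both members. O4 takes up H9: H9-O4 forms and H9-C9 breaks. C8-N3 breaks as well. C9-C8 rises to a double bond.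

Note for later: the changed group sits directly on C9, a reacting atom, the one that gives up its bond to H9 and ends up in the double bond. The group's own bond to C9 stays as drawn.

Products: each member gives an alkene with the ethyl group on C8 and the changed group on C9, drawn trans across the double bond. The second product is the same in both, dimethylhydroxylamine, with the two methyl groups on N3 and the former H9 now on O4.

Which barrier is the lower is said only for gaps over 1.0 kcal/mol; either member's barrier starts from the reactant at its lowest located minimum; the level B3LYP-D3(BJ)/def2-SVP and the gas phase apply to every barrier here; the geometries come from B3LYP-D3(BJ)/def2-SVP for both kinds of energy, the harmonic frequencies from the same level; zero-point-corrected means that the zero-point energy of the harmonic vibrations is added to the electronic energy.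

In electronic energy the calculation gives 17.0 kcal/mol for the cyclopropyl member and 12.8 kcal/mol for the trifluoromethyl member: the two lie 4.2 kcal/mol apart, and the trifluoromethyl member has the lower barrier.

The cyclopropyl member's barrier stands at 12.3 kcal/mol and the trifluoromethyl member's at 8.5 kcal/mol in the zero-point-corrected energy: the two lie 3.8 kcal/mol apart, and the trifluoromethyl member has the lower barrier.

The change from electronic energy to the zero-point-corrected energy moves the cyclopropyl member's barrier by -4.7 kcal/mol and the trifluoromethyl member's by -4.3 kcal/mol; taken as the trifluoromethyl member's barrier less the cyclopropyl member's, the gap is -4.2 kcal/mol in electronic energy and -3.8 kcal/mol in the zero-point-corrected energy, a move of 0.4 kcal/mol.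

Across 65 counted pairs of 82 reactions in this class, 4.3 kcal/mol is the median size of a barrier's move and 0.4 kcal/mol that of a gap's; eight of ten gaps move by 0.7 kcal/mol or less; where the gap is called in electronic energy, in 57 pairs, the order holds in the zero-point-corrected energy in 56, turns in none and is too close to call in 1; the class's count takes in this pair too.

When a further pair of the class is taken up, what the gap is in electronic energy serves as the estimate in the zero-point-corrected energy, and eight of ten stay within 0.7 kcal/mol of that; against a gap's 0.4 kcal/mol, a barrier's own median move is 4.3 kcal/mol: twice as much or more; the 0.7 kcal/mol comes from the spread of the gaps' moves and says nothing of the error of the harmonic treatment.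

The gap of this pair moves by 0.4 kcal/mol, which lies within the 0.7 kcal/mol that covers eight cases of ten; the order of the two holds, with the trifluoromethyl member the lower in electronic energy as in the zero-point-corrected energy.

How often such an estimate holds was counted on some computed cases of the class; for further cases it may hold less often.

B3LYP-D3(BJ)/def2-SVP puts the electronic barriers too low: on the same geometries ωB97M-V/def2-TZVP gives 25.8 kcal/mol for the cyclopropyl member and 20.7 kcal/mol for the trifluoromethyl member.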